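Notes to self on one four-centre step. What the forecaster could see: the two reactants `C[C:5](C)=[CH2:3]` and `C=[CH:2][N:8](C)C`, the product `C=[CH:2][C:5](C)(C)[CH2:3][N:8](C)C`, and the list of bonds that change. What it could not see: any length, bond order or energy from the calculation.

Reading the drawn structures myself. In the enamine reactant N8 is bonded to the vinyl carbon C2 and carries two methyl groups. In the alkene reactant C5 carries two methyl groups and is double-bonded to the methylene carbon C3. In the product C2 sits on C5, and N8 sits on C3. That means C2-C5 forms, N8-C3 forms and N8-C2 breaks, while C5-C3 drops to a single bond. At the transition state the reacting atoms make a ring of four atoms.

Now the forecast. The forecaster reasoned that a four-membered arrangement mixing a sigma bond with a pi bond would give poor orbital overlap. It expected no help from a catalyst or from strong polarisation. The forecaster judged the breaking bond to be strong, since it thought that the nitrogen lone pair was conjugated with the vinyl group. Some relief was expected from that lone pair, which should begin to bond to the methylene carbon while nitrogen kept part of its old bond. The forecaster thought that the two methyl groups would stabilise positive character on the tertiary carbon. On the geometry, the forecaster pictured the vinyl group shifting from nitrogen to carbon, so the old nitrogen-carbon bond should be clearly stretched. The new nitrogen-carbon bond was expected to be largely made, because the forecaster thought lone-pair attack on the terminal methylene would be easy. With one bond advanced, one substantially broken and the carbon-carbon bond least developed, the forecaster judged that the transition state would be central.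

The RGD1 data set reports no path followed from this saddle point at a DFT level; it assigned the saddle point to this reaction with a trained classifier. The saddle point and the energies are the set's: electronic energies at B3LYP-D3/TZVP in the gas phase, each side as the set optimised it, each molecule on its own. Ours, at B3LYP-D3(BJ)/def2-SVP on the set's geometries, are the bond orders (Wiberg, IAO basis) and the IAO charges.

Geometry of the four-membered ring comes before anything else. The optimised saddle point has N8-C3 measuring 1.72 Å at the transition state. For this new bond to nitrogen, the forecast of 1.60 Å for N8-C3 is 0.12 Å shorter than the calculated value and counts as a hit. The old bond to nitrogen is next, and the structure shows N8-C2 measuring 1.53 Å. The forecast of 1.90 Å for N8-C2 is 0.37 Å longer than the calculated value. The remaining new contact appears as C2-C5 measuring 2.10 Å.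

Bond orders, for how much bonding each contact carries. The analysis assigns a bond order of 0.66 for N8-C3 and a bond order of 0.88 for N8-C2. For the carbon-carbon contact there is a bond order of 0.38 for C2-C5, and the former double bond keeps a bond order of 1.17 for C5-C3. Expressed as shares of each bond's change: N8-C3 has made 65% of its change in bond order, and N8-C2 has made 24% of its change in bond order. Likewise, C2-C5 has made 39% of its change in bond order. By these shares, the guess that the carbon-carbon bond would be least developed does not hold: N8-C2, less broken than forecast, lags behind it. Averaging is worth noting too: on average the three forming and breaking bonds stand at 43% of their change in bond order. Regarding where the saddle point sits between the two sides, the blind forecast that the transition state would be central holds: the saddle point is central.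

Energies, to close. The product side comes out with a reaction energy of -10.4 kcal/mol. The way back has a reverse barrier above the product that comes to 74.0 kcal/mol. In the forward direction the calculation finds a barrier above the separate reactants that comes to 63.6 kcal/mol. Set against that number, the blind forecast of 80.0 kcal/mol for the barrier lies 16.4 kcal/mol over the calculated value.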